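The forecaster could see the two drawn structures, the list of bonds that change, the level of theory and the medium; it could see no energy, no length and no bond order from the calculation. The reactant `C[CH:8]1[CH:6]=[CH:1][NH:2][CH2:3]1` is a five-membered ring that holds one nitrogen atom, N2, one double bond between C1 and C6, and a methyl group on the saturated carbon C8. The product `C[CH-:8]/[CH:6]=[CH:1]\[NH+:2]=[CH2:3]` is an open chain of the same atoms. In the step C8-C3 breaks, and the ring is thereby opened. As drawn, C8 carries a formal negative charge in the product and N2 a formal positive one, and the bond from N2 to the methylene carbon C3 is drawn double. The reacting atoms C8, C6, C1, N2 and C3 are the five atoms of the ring itself.

The forecaster reasoned that the electron pair of the breaking bond would stay on C8, next to the double bond of the chain. It reasoned that C3 would be supported by the lone pair of the nitrogen atom alone. The forecaster argued that an open chain with separated charges should lie high above the neutral ring where no solvent surrounds it. It thought that the methyl group would do the negative centre no good. The forecaster assumed that the reverse closure of the chain would cost next to nothing, so that the barrier to opening should be set by the energy of the product. On the same reasoning the transition state was expected to look like the open chain. The forecaster pictured a breaking bond stretched beyond a normal single bond, with only weak overlap expected between its two ends.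

The geometry comes before the energies. The calculation places C8-C3 at 1.55 Å at the reactant end of the path and C8-C3 at 2.47 Å at the transition state. The saddle point has a single imaginary frequency of 336i cm-1, and the path has a single stage. For the electronic side of the picture, the charges are IAO charges and the bond orders are of Wiberg's kind, in the IAO basis, at B3LYP-D3(BJ)/def2-SVP. The calculation gives a C8-C3 bond order of 0.45 at the transition state, and C8-C3 has covered 66% of the way to its product bond order. Along the chain it gives a C8-C6 bond order of 1.41, a C1-C6 bond order of 1.50 and a C3-N2 bond order of 1.26. The two ends of the breaking bond can be followed by their charges. On C8 the calculation finds a charge of -0.08 e on C8 at the reactant end of the path and a charge of -0.15 e on C8 at the transition state. On C3 it finds a charge of -0.13 e on C3 at the reactant end of the path and a charge of -0.30 e on C3 at the transition state. By these charges the guess that the electron pair would stay on C8 does not hold at the transition state, where C3 has gained more negative charge than C8.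

How high does the opening stand? On the convention of the energies: what follows is electronic energy at M06-2X/def2-TZVP on geometries from B3LYP-D3(BJ)/def2-SVP in the gas phase wherever nothing else is named, with each barrier counted from the minimum at the reactant end of the path. The calculation gives a 52.1 kcal/mol barrier in electronic energy above the minimum at the reactant end of the path at M06-2X/def2-TZVP//B3LYP-D3(BJ)/def2-SVP in the gas phase. For the open chain it gives a reaction energy of 39.3 kcal/mol in electronic energy between the minima at the two ends of the path at M06-2X/def2-TZVP//B3LYP-D3(BJ)/def2-SVP in the gas phase. At this level the reverse closure, counted from that open-chain minimum, costs more than the forecaster assumed. Across the three methods, the same saddle point gives a barrier in electronic energy above the minimum at the reactant end of the path in the gas phase of 46.6 kcal/mol at B3LYP-D3(BJ)/def2-SVP, 54.1 kcal/mol at ωB97M-V/def2-TZVP and 52.1 kcal/mol at M06-2X/def2-TZVP.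

The guesses can now be taken one at a time. On the height of the barrier, the blind forecast of 58.0 kcal/mol for the barrier in electronic energy above the minimum at the reactant end of the path at M06-2X/def2-TZVP//B3LYP-D3(BJ)/def2-SVP in the gas phase came out 5.9 kcal/mol too high. On the breaking bond, the blind forecast of 2.25 Å for C8-C3 at the transition state came out 0.22 Å too short. On the place of the saddle point along the path, the blind forecast that the transition state would be late holds: the saddle point is late.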